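The question is how the reaction `CC/[C:9](=[C:2](\C)[CH-:8][N+:6]#[C:4]C)[CH3:5]>>CC[C:9](/[C:2](C)=[CH:8]\[N:6]=[CH:4]\C)=[CH2:5]` runs along its path, where its transition state lies and how high it stands.

The answer starts from the groups on the reacting atoms. C5 is a methyl group on C9, and H5 is one of its three hydrogens. C9 also carries an ethyl group and stands in a double bond to C2. C2 bears a methyl group of its own and a single bond to C8. C8 carries one hydrogen and the formal negative charge, and it is bonded to N6, which carries the formal positive charge. N6 is joined by a triple bond to C4, and C4 bears a further methyl group. The carbon that gives up H5 and the carbon that receives it are linked through the chain C5, C9, C2, C8, N6, C4.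

The step drawn here, read from left to right, is a [1,6] shift of hydrogen from a methyl group, cis to the dipole on the far carbon of the vinyl group, to the nitrile carbon of a C-vinyl nitrile ylide, giving a 2-azatriene.

Reading the two sides of the arrow, H5-C5 breaks and H5-C4 forms. C5-C9 rises to a double bond, which leaves C5 as a methylene end. C9-C2 drops to a single bond, C2-C8 rises to a double bond, and N6-C4 drops from a triple to a double bond. The formal charges on C8 and N6 are gone from the product, where C4 carries the former H5 and its methyl group.

H5 is the atom to watch, through its distances and bond orders to C4 and C5; by bond order is meant the Wiberg bond order in the IAO basis. As for the energies, unless something else is named, an energy here is an electronic energy at B3LYP-D3(BJ)/def2-SVP in the gas phase and a barrier is counted from the minimum at the reactant end of the path. The path has a single stage.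

The atoms to look at on the way are H5, C4 and C5. The point at 26% of the stretch of the path in which the bonds change has an electronic energy at B3LYP-D3(BJ)/def2-SVP in the gas phase of 6.1 kcal/mol above the minimum at the reactant end of the path, with 1.86 Å for H5-C4 (bond order 0.10), 1.13 Å for H5-C5 (0.84).

Where does the transition state lie? The transition state comes at 57% of the stretch of the path in which the bonds change.

How high does it stand? The calculation gives a barrier that comes to 10.0 kcal/mol above the minimum at the reactant end of the path, in electronic energy at B3LYP-D3(BJ)/def2-SVP in the gas phase. Beside it stands a barrier that comes to 13.7 kcal/mol above the minimum at the reactant end of the path, in electronic energy at ωB97M-V/def2-TZVP//B3LYP-D3(BJ)/def2-SVP in the gas phase.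

How far have the two bonds to H5 changed at that point? At the transition state the two forming and breaking bonds stand, on average, at 42% of their change in bond order; under 40% counts as early and over 60% as late, so it is central; the per cent of the stretch measures something else, the place on the way.

On the far side of the transition state, H5 is again the atom to look at, between C4 and C5. The point at 74% of the stretch of the path in which the bonds change has an electronic energy at B3LYP-D3(BJ)/def2-SVP in the gas phase of 2.4 kcal/mol above the minimum at the reactant end of the path, with 1.15 Å for H5-C4 (bond order 0.75), 1.64 Å for H5-C5 (0.17).

From the point at 74% of that stretch the energy has 20.7 kcal/mol yet to fall to the minimum at the product end of the path. The step has a reaction energy that comes to -18.3 kcal/mol between the minima at the two ends of the path, in electronic energy at B3LYP-D3(BJ)/def2-SVP in the gas phase.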